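I start with the bonds to make and to break, and I read them off `FC(F)(F)O/[CH:3]=[CH:9]/[CH:8]=[CH:1]/COC[CH:2]=[CH2:4]>>FC(F)(F)O[C@@H:3]1[CH2:4][C@H:2]2COC[C@@H:1]2[CH:8]=[CH:9]1`. C1-C2 forms. C3-C4 forms. Those are the two new bonds, and no atom leaves. C2-C4 drops to a single bond. C1-C8 drops to a single bond, and so does C9-C3. C8-C9 rises to a double bond. C3 carries the trifluoromethoxy group. C4 is the methylene end of C2-C4. A chain of two methylene groups around one oxygen links C1 and C2. In the product, a five-membered ring holding that oxygen shares C1-C2 with a six-membered carbon ring, and C8-C9 is the double bond of that carbon ring.

As drawn, from left to right, this step is an intramolecular Diels-Alder reaction.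

At the saddle point the ring fusion is trans. The calculation optimised the saddle point and the minima on both sides at B3LYP-D3(BJ)/def2-SVP. Every other level here is a single point on those geometries. What does each of those levels do to the barrier? How high is the barrier at each one? What is the reaction energy at each? I note the setting, unless another is named: electronic energy, B3LYP-D3(BJ)/def2-SVP, the gas phase, with a barrier measured from the minimum at the reactant end of the path.

I keep one functional and change the basis set. Going from B3LYP-D3(BJ)/def2-SVP to B3LYP-D3(BJ)/def2-TZVP//B3LYP-D3(BJ)/def2-SVP, in electronic energy in the gas phase, raises the barrier, counted from the minimum at the reactant end of the path, by 2.1 kcal/mol. Now I change the functional, and I take its two basis sets one at a time. Going from B3LYP-D3(BJ)/def2-SVP to M06-2X/6-31G(d)//B3LYP-D3(BJ)/def2-SVP, in electronic energy in the gas phase, raises the barrier, counted from the minimum at the reactant end of the path, by 1.9 kcal/mol. Going from B3LYP-D3(BJ)/def2-SVP to M06-2X/6-311+G(d,p)//B3LYP-D3(BJ)/def2-SVP, in electronic energy in the gas phase, raises the barrier, counted from the minimum at the reactant end of the path, by 3.1 kcal/mol.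

Now the barriers themselves, in that same order. The geometry's own level comes in with the calculation giving a barrier of 17.1 kcal/mol in electronic energy above the minimum at the reactant end of the path at B3LYP-D3(BJ)/def2-SVP in the gas phase. Next I write down a barrier of 19.2 kcal/mol in electronic energy above the minimum at the reactant end of the path at B3LYP-D3(BJ)/def2-TZVP//B3LYP-D3(BJ)/def2-SVP in the gas phase. The third entry in my list is a barrier of 19.0 kcal/mol in electronic energy above the minimum at the reactant end of the path at M06-2X/6-31G(d)//B3LYP-D3(BJ)/def2-SVP in the gas phase. My last barrier is a barrier of 20.2 kcal/mol in electronic energy above the minimum at the reactant end of the path at M06-2X/6-311+G(d,p)//B3LYP-D3(BJ)/def2-SVP in the gas phase.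

That leaves the two ends of the path, level by level, in the same order. I begin this list with a reaction energy of -37.8 kcal/mol in electronic energy between the minima at the two ends of the path at B3LYP-D3(BJ)/def2-SVP in the gas phase. Beside it I place a reaction energy of -32.9 kcal/mol in electronic energy between the minima at the two ends of the path at B3LYP-D3(BJ)/def2-TZVP//B3LYP-D3(BJ)/def2-SVP in the gas phase. The third line carries a reaction energy of -43.4 kcal/mol in electronic energy between the minima at the two ends of the path at M06-2X/6-31G(d)//B3LYP-D3(BJ)/def2-SVP in the gas phase. I close the list with a reaction energy of -40.7 kcal/mol in electronic energy between the minima at the two ends of the path at M06-2X/6-311+G(d,p)//B3LYP-D3(BJ)/def2-SVP in the gas phase.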